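The reaction is `O=C1CCC[CH:7]=[C:2]1Cl.C[C:3](=[O:1])[O:8][OH:5]>>O=C1CCC[C@H:7]2[C@:2]1(Cl)[O:5]2.C[C:3]([OH:1])=[O:8]`. In the six-membered ring of `O=C1CCC[CH:7]=[C:2]1Cl` the double bond lies between C7 and C2. C2 carries the chlorine atom and is bonded directly to the carbon of the ketone group, whereas C7 carries a hydrogen atom and is bonded to a methylene group of the ring. The partner `C[C:3](=[O:1])[O:8][OH:5]` holds a chain that runs from the carbonyl oxygen O1 over C3 and O8 to the outer oxygen O5, which bears H5. Written out as bond changes, C7-O5 forms and C2-O5 forms, so a three-membered ring made of C7, C2 and O5 closes on the carbocycle. O5-O8 breaks and O5-H5 breaks, while H5-O1 forms, so the hydrogen atom ends on the former carbonyl oxygen of `C[C:3]([OH:1])=[O:8]`. The epoxide is `O=C1CCC[C@H:7]2[C@:2]1(Cl)[O:5]2`.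

From the structures alone, the forecaster pictured an oxygen transfer in which the proton shift and the peroxide cleavage would belong to the same motion that builds the epoxide. It reasoned that no open intermediate could persist, so the path should pass through a single transition state. The forecaster argued that chlorine and the neighbouring ketone would draw pi density away from C2. The remote carbon C7 was thought to keep the greater share of the occupied pi orbital, so O5 should lean toward C7 and bind there ahead of C2. The forecaster judged the alkene to be deactivated, so the barrier should lie above that of a plain cycloalkene. The saddle point was expected to show carbon-oxygen contacts of intermediate length, a stretched peroxide bond and a proton still on O5, and the forecaster concluded that it would be central.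

Two conventions are needed to follow the path: by bond order is meant the Wiberg bond order in the IAO basis, and what follows is electronic energy at B3LYP-D3(BJ)/def2-SVP in the gas phase wherever nothing else is named, with each barrier counted from the complex of the two partners. The place to look at the reactant end is O5, its distances to the two alkene carbons and its bonds to O8 and H5: 3% into the stretch of the path in which the bonds change, the electronic energy at B3LYP-D3(BJ)/def2-SVP in the gas phase stands at 10.4 kcal/mol above the complex of the two partners; C7-O5 is 2.29 Å long (bond order 0.07), C2-O5 is 2.53 Å long (0.04), H5-O1 is 1.70 Å long (0.11), O5-H5 is 0.99 Å long (0.75), O5-O8 is 1.49 Å long (0.91). The top of the profile is a barrier in electronic energy above the complex of the two partners at B3LYP-D3(BJ)/def2-SVP in the gas phase that comes to 22.3 kcal/mol. On the same geometries, the second method yields a barrier in electronic energy above the complex of the two partners at ωB97M-V/def2-TZVP//B3LYP-D3(BJ)/def2-SVP in the gas phase that comes to 32.5 kcal/mol. As to the height, the blind forecast of 22.0 kcal/mol for the barrier in electronic energy above the complex of the two partners at B3LYP-D3(BJ)/def2-SVP in the gas phase was 0.3 kcal/mol too low, which counts as a hit.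

Where does this maximum lie on the path? In the calculation, the transition state comes at 37% of the stretch of the path in which the bonds change. The blind forecast that the transition state would be central does not hold: judged by how far the bond changes have come, the transition state is early. Among the bonds at O5, at the transition state, O5-O8 and C7-O5 are about equally far along, and at the transition state, C7-O5 is further along than C2-O5. The hydrogen atom is a separate matter: O5-O8 is further along than O5-H5 at the transition state.

Beyond the maximum, the points of interest are the second carbon-oxygen contact and the position of H5 between its two oxygen atoms: 75% into the stretch of the path in which the bonds change, the electronic energy at B3LYP-D3(BJ)/def2-SVP in the gas phase stands at 3.6 kcal/mol above the complex of the two partners; C7-O5 is 1.48 Å long (bond order 0.87), C2-O5 is 1.90 Å long (0.52), H5-O1 is 1.33 Å long (0.40), O5-H5 is 1.21 Å long (0.45), O5-O8 is 2.22 Å long (0.10). For the transfer of the hydrogen atom, along the path H5-O1 and O5-H5 change together, and along the path O5-H5 lags behind O5-O8. The two ring-closing bonds can be located individually: C7-O5 reaches half of its change at 39% of the stretch of the path in which the bonds change, whereas C2-O5 reaches half of its change at 70% of that stretch. Regarding their sequence, the blind forecast that C7-O5 would change before C2-O5 along the path holds: along the path C2-O5 lags behind C7-O5. On the number of stages, the forecast that the path would run in one stage holds: the path has a single stage.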